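`C=C[C:4]#[N+:7][O-:1].C/[CH:3]=[N:5]/c1ccc(Cl)cc1>>C=C[C:4]1=[N:7][O:1][C@H:3](C)[N:5]1c1ccc(Cl)cc1`

`Cl[C:4]#[N+:7][O-:1].C/[CH:3]=[N:5]/c1ccc(Cl)cc1>>C[C@H:3]1[O:1][N:7]=[C:4](Cl)[N:5]1c1ccc(Cl)cc1`

The two reactions shown share their class: either one, taken from left to right as drawn, is a 1,3-dipolar cycloaddition of a nitrile oxide to an imine.

The vinyl member and the chloro member start from one and the same imine, with C3 doubly bonded to N5, a methyl group and a hydrogen on C3, and a chlorine-bearing phenyl ring on N5. Beside it, on the left-hand side of each reaction, stands a nitrile oxide: the chain of C4, N7 and O1, with a triple bond C4-N7, a formal positive charge on N7 and a formal negative charge on O1. On the right-hand side of each reaction stands a single neutral molecule, a five-membered ring of the atoms O1, C3, N5, C4 and N7. Two bonds are present there that the left-hand side lacks: C4-N5 and O1-C3. The drawing shows no bond between two atoms as gone; the triple bond C4-N7 appears as a double bond in the ring, and N5-C3 drops to a single bond. Both formal charges are absent from the right-hand side.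

The one group that is changed stands on C4. In the vinyl member it is a vinyl group, and in the chloro member it is a chlorine atom. On the left-hand side this group is attached directly to the carbon end of the nitrile oxide; on the right-hand side it is attached to the same atom, now the ring carbon between N5 and N7. On both sides it sits on an atom whose bonds change.

Two reaction energies within 1.0 kcal/mol of each other are too close to call; otherwise the more negative one is named as the lower; both reaction energies are defined alike: the difference between the separate, relaxed molecules of the two sides, with the left-hand side subtracted; only the kind of energy changes; level and medium stay B3LYP-D3(BJ)/def2-SVP and the gas phase; structures are not part of the comparison: reactants and products are those of B3LYP-D3(BJ)/def2-SVP, and so are the harmonic frequencies; zero-point correction means adding, for each molecule, the energy that its harmonic vibrations keep at absolute zero.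

Taken in electronic energy, the reaction energy is -38.8 kcal/mol in the vinyl member's case and -47.8 kcal/mol in the chloro member's: the chloro member is lower in reaction energy by 9.0 kcal/mol.

The vinyl member has a reaction energy of -34.5 kcal/mol in the zero-point-corrected energy, the chloro member one of -43.8 kcal/mol: the chloro member is lower in reaction energy by 9.3 kcal/mol.

The difference, the chloro member's reaction energy less the vinyl member's, is what a formal exchange would cost or give: the chloro member's reaction forwards together with the vinyl member's backwards.

On going from electronic energy to the zero-point-corrected energy the reaction energy of the vinyl member shifts by +4.3 kcal/mol, the one of the chloro member by +4.0 kcal/mol: the difference goes from -9.0 kcal/mol to -9.3 kcal/mol, a change of 0.3 kcal/mol.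

Within the class (79 counted pairs from 66 reactions), 0.8 kcal/mol is the median size of a difference's change, 4.2 kcal/mol that of a reaction energy's shift; in eight pairs out of ten the change is 1.3 kcal/mol or less; a lower member is named in electronic energy in 66 pairs; in the zero-point-corrected energy that member stays lower in 60, gives way in none, and the call is too close in 6; that count includes this pair.

Given a further pair from this class, the difference in electronic energy serves as the estimate in the zero-point-corrected energy, to within 1.3 kcal/mol eight times out of ten; the lower member stays the lower in 60 of 66 pairs that can be ranked; for a single reaction energy the median shift is 4.2 kcal/mol, two times the difference's 0.8 kcal/mol or more; the accuracy of the harmonic treatment is not what these counts test.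

For this pair the rule is off by 0.3 kcal/mol, a miss within the 1.3 kcal/mol that covers eight pairs in ten; the ranking is the same both times: the chloro member lies lower in electronic energy and in the zero-point-corrected energy.

How often such an estimate holds was counted on some computed cases of the class; for further cases it may hold less often.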